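Student: How do I follow this step from one side to the other? `N#CC[C:8]#[N+:5][S-:9].C1C[C:7](=[O:4])CCO1>>N#CC[C:8]1=[N:5][S:9][O:4][C:7]12CCOCC2`

Tutor: Start at the reactant end, with the two partners as drawn, and read each one atom by atom. One partner is `N#CC[C:8]#[N+:5][S-:9]`. C8 is joined to N5 by a triple bond, N5 bears a formal plus charge, and S9, bonded to N5, bears a formal minus charge. A methylene group with a cyano group on it hangs on C8. The other partner is `C1C[C:7](=[O:4])CCO1`. Its ring is six-membered, with one ring oxygen and one ketone group. In that ketone group, C7 carries O4 by a double bond.

Now compare the two sides of the arrow. C8-C7 forms and S9-O4 forms, so two new bonds appear. C7-O4 drops to a single bond, and C8-N5, triple on the left, stands double on the right. The product is `N#CC[C:8]1=[N:5][S:9][O:4][C:7]12CCOCC2`, and it holds a new five-membered ring in addition to the old six-membered one. Going round the new ring, the atoms run C8, N5, S9, O4, C7. The cyano group stands unchanged on both sides.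

As drawn, from left to right, this step is a 1,3-dipolar cycloaddition of a nitrile sulfide to a carbonyl group. This way round is computed here as a rival to the other one; whether partners of these two kinds take it in an experiment is not said here.

Two conventions go with the numbers from here on. Unless something else is named, an energy here is an electronic energy at B3LYP-D3(BJ)/def2-SVP in the gas phase, and a barrier is counted from the complex of the two partners. Charges are IAO charges and bond orders are Wiberg bond orders in the IAO basis.

Take C8-C7 and S9-O4 as the calculation has them: at 1% of the stretch of the path in which the bonds change the electronic energy at B3LYP-D3(BJ)/def2-SVP in the gas phase is 18.1 kcal/mol above the complex of the two partners, with C8-C7 at 2.59 Å (bond order 0.05), S9-O4 at 2.79 Å (0.04). The path has a single stage.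

With C8-C7 and S9-O4 in view, where does the transition state lie? The transition state lies at 45% of the stretch of the path in which the bonds change.

How much energy does the transition state for forming C8-C7 and S9-O4 cost? The climb comes out as a 26.7 kcal/mol barrier in electronic energy above the complex of the two partners at B3LYP-D3(BJ)/def2-SVP in the gas phase. Beside it stands a 27.9 kcal/mol barrier in electronic energy above the complex of the two partners at ωB97M-V/def2-TZVP//B3LYP-D3(BJ)/def2-SVP in the gas phase.

How far have C8-C7 and S9-O4 come at the transition state? The two forming bonds have made 36% of their change in bond order at the transition state, on average: by that measure (under 40% early, over 60% late) it is early; where it lies on the way, in per cent of the stretch, is another measure.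

Stay with C8-C7 and S9-O4 for the next look: at 98% of the stretch of the path in which the bonds change the electronic energy at B3LYP-D3(BJ)/def2-SVP in the gas phase is 2.2 kcal/mol above the complex of the two partners, with C8-C7 at 1.55 Å (bond order 0.94), S9-O4 at 1.91 Å (0.77). The point at 98% of that stretch is not the path's end: its energy stands 9.9 kcal/mol above the minimum at the product end of the path. The calculation finds a reaction energy in electronic energy between the minima at the two ends of the path at B3LYP-D3(BJ)/def2-SVP in the gas phase that comes to -7.7 kcal/mol. This step's reaction energy is better taken from ωB97M-V/def2-TZVP, which on the same geometries gives -21.9 kcal/mol.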